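Question: for the transfer of a methyl group and a hydrogen atom from `[H]/N=C\C(C)(N)O` to `C#C`, how high is the barrier, and how far have the changing bonds come at the saddle point?

The forecaster could see the drawn structures, the list of bonds that change, the method and the medium. It could see no energy, no length and no bond order from the calculation. The reaction as drawn is `[H]/N=C\[C:1](N)([OH:4])[CH3:6].[CH:8]#[CH:2]>>[H]/N=C\[C:1](N)=[O:4].[CH2:8]=[CH:2][CH3:6]`. In the reactant `[H]/N=C\[C:1](N)([OH:4])[CH3:6]`, C1 carries an amino group, the hydroxyl group with O4 and H4, the methyl carbon C6 and the imine carbon. The partner `[CH:8]#[CH:2]` has a triple bond between C8 and C2. Between the two sides, C6-C1 breaks and H4-O4 breaks. C6-C2 forms and C8-H4 forms. C1-O4 rises to a double bond, and C2-C8 drops from a triple to a double bond. The products are the amide `[H]/N=C\[C:1](N)=[O:4]` and propene, `[CH2:8]=[CH:2][CH3:6]`. The reacting atoms C1, C6, C2, C8, H4 and O4 form a ring of six atoms at the transition state.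

The forecaster reasoned that the methyl carbon would be the costly part of the transfer. A saturated carbon, it argued, could not bridge two centres comfortably, because it should have neither a lone pair nor pi electrons to ease the shift. The forecaster thought that moving the hydrogen alone would be easier, and that the amino and imine groups on C1 would give only some help. From this it expected a very high barrier. For the geometry, the forecaster pictured the bond from the methyl carbon to C1 as well stretched. It expected the hydroxyl hydrogen to sit about equally shared between oxygen and carbon. The forecaster judged that the heavy-atom motion of the methyl group should keep the transition state near the midpoint, so it guessed central.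

The RGD1 data set gives the saddle point and the energies: electronic energies at B3LYP-D3/TZVP in the gas phase, each side as the set optimised it, each molecule on its own. Ours, on the set's geometries, are the bond orders (Wiberg, IAO basis) and the IAO charges, at B3LYP-D3(BJ)/def2-SVP. The set assigned the saddle point to this reaction with a trained classifier, and it reports no path followed from it at a DFT level.

Geometry comes before energy. The hydroxyl bond in the optimised saddle point shows H4-O4 at 1.07 Å at the transition state. The forecast of 1.25 Å for H4-O4 was 0.18 Å too long. The hydrogen's new partner stands off, with C8-H4 at 1.58 Å. The methyl carbon sits between its two partners, with C6-C1 at 2.31 Å. On that distance: the forecast of 2.15 Å for C6-C1 was 0.16 Å too short. On the alkyne side the structure has C6-C2 at 2.26 Å.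

The bond orders put the same four bonds on a common scale. For the two breaking bonds, the bond order of C6-C1 at the transition state, 0.38, is smaller than that of H4-O4, 0.61. For the two forming bonds, the bond order of C6-C2 at the transition state, 0.37, is larger than that of C8-H4, 0.24. As shares of the whole change, C6-C1 stands at 61% of its change in bond order at the transition state, and H4-O4 stands at 28% of its change in bond order. For the hydrogen's two bonds, at the transition state, H4-O4 and C8-H4 are about equally far along. For the methyl carbon's two bonds, at the transition state, C6-C2 is less advanced than C6-C1. The evenness of the four changes is expressed by a synchronicity of 0.79 at the transition state. Over all four, the four forming and breaking bonds have made 37% of their change in bond order on average at the transition state. As to where the saddle point lies, the blind forecast that the transition state would be central does not hold: the transition state is early.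

Now the energies. The balance between the two sides is a reaction energy that comes to -45.2 kcal/mol. The back reaction faces a reverse barrier of 117.1 kcal/mol above the separate products. In the forward direction the calculation gives a barrier of 71.9 kcal/mol above the separate reactants. The blind forecast of 52.0 kcal/mol for the barrier was 19.9 kcal/mol too low.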